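In `CCC[NH2+:7][BH3-:3].N#CC[N:8]=[CH2:1]>>CCC[NH:7][BH2:3].N#CC[NH:8][CH3:1]`, a propyl group sits on N7 of `[BH3-:3][NH2+:7]CCC`, right beside B3, and a methylene carrying a cyano group sits on N8 of `[CH2:1]=[N:8]CC#N`, the imine nitrogen, whose double bond runs to the methylene end C1.

The step drawn here, read from left to right, is a transfer of two hydrogens from an amine borane to an imine.

On the left, N7 holds the propyl group, B3 and two hydrogens, H7 among them, and it carries a formal positive charge. B3 holds N7 and three hydrogens, H3 among them, and it carries a formal negative charge. In the imine, C1 has two hydrogens of its own, and N8 has none. On the right stand two neutral molecules. In `[BH2:3][NH:7]CCC`, the boron compound, N7 has the propyl group and one hydrogen, and B3 has two hydrogens. `[CH3:1][NH:8]CC#N` is the amine made from the imine: N8 bears the former H7, and C1 bears the former H3, which makes C1 a methyl group. H7-N8 and H3-C1 are the new bonds. H7-N7 and B3-H3 are gone: H7 passes from N7 to N8, and H3 passes from B3 to C1. C1-N8 drops to a single bond.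

The comparison is of electronic energies in the gas phase; reaction energies are differences between the separate, relaxed molecules of the two sides; the geometries come from B3LYP-D3(BJ)/def2-SVP and stay the same at both levels. This step's reaction energy is -34.1 kcal/mol at B3LYP-D3(BJ)/def2-SVP and -32.3 kcal/mol at B3LYP-D3(BJ)/def2-TZVP; the shift is +1.8 kcal/mol. Among the 127 steps counted for this class, the shift has a median of +1.1 kcal/mol, eight of ten from +0.5 kcal/mol to +1.8 kcal/mol; this step is among those counted and lies at the upper end of that span. On a further step of the class, the estimate of the reaction energy at B3LYP-D3(BJ)/def2-TZVP is the value at B3LYP-D3(BJ)/def2-SVP plus 1.1 kcal/mol, give or take 0.7 kcal/mol (how far the span above reaches from its median); such a margin covers the move from one level to the other and says nothing of the error left at the second. Applied to this step, the rule turns -34.1 kcal/mol into -33.0 kcal/mol (plus 1.1 kcal/mol); the value computed at B3LYP-D3(BJ)/def2-TZVP is -32.3 kcal/mol, a gap of 0.7 kcal/mol, inside the margin.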